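`Clc1ccc([NH2:6])cc1.CC=[C:2]=[O:8]`

Take nothing on trust, not even the drawing. What sits on the reacting atoms? N6 carries two hydrogens and is joined to a benzene ring, with a chlorine on the ring carbon opposite. C2 is the middle carbon of a cumulated chain: it is double-bonded to O8 on one side, and on the other to a carbon that bears a methyl group and a hydrogen. Neither N6 nor C2 carries a formal charge as drawn. The reaction as drawn is `Clc1ccc([NH2:6])cc1.CC=[C:2]=[O:8]>>C/C=[C:2](/[NH2+:6]c1ccc(Cl)cc1)[O-:8]`. On the right, N6 bears a formal plus charge and O8 a formal minus charge. N6-C2 is the one new bond, and C2-O8 drops to a single bond. N6 keeps both of its hydrogens in the drawing. The step drawn here, read from left to right, is a binding step of an addition of a nitrogen nucleophile to a heterocumulene (the nitrogen binds to the middle carbon and the zwitterion forms).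

What might one foresee from the structures alone? The forecaster reasoned that the chlorine on the ring would weaken N6 as a nucleophile and that the methyl group on the terminal carbon would raise the barrier. The forecaster concluded that both effects would push the barrier up. The forecaster judged that the transition state would sit around the middle of the path. The forecaster reasoned that the new bond and the shift of electrons onto O8 would happen together and that the path would run in one stage.

Now the calculation. What follows is electronic energy at B3LYP-D3(BJ)/ma-def2-SVP (with p functions on hydrogen) in a conductor-like polarizable continuum model of tetrahydrofuran wherever nothing else is named, with each barrier counted from the complex of the two partners; the geometries were optimised in that medium too. The bond orders are of Wiberg's kind, in the IAO basis.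

How long is N6-C2 on the way up? 24% into the stretch of the path in which the bonds change, the electronic energy at B3LYP-D3(BJ)/ma-def2-SVP (with p functions on hydrogen) in a conductor-like polarizable continuum model of tetrahydrofuran stands at 1.4 kcal/mol above the complex of the two partners; N6-C2 is 2.48 Å long (bond order 0.10). Where along that stretch does the transition state lie? The transition state comes at 72% of the stretch of the path in which the bonds change. The blind forecast that the transition state would be central holds: judged by how far the bond changes have come, the transition state is central.

How high does the energy stand at that saddle point? The calculation gives a barrier of 3.2 kcal/mol in electronic energy above the complex of the two partners at B3LYP-D3(BJ)/ma-def2-SVP (with p functions on hydrogen) in a conductor-like polarizable continuum model of tetrahydrofuran. Recounted, the climb comes out as a barrier of 5.5 kcal/mol in electronic energy above the complex of the two partners at ωB97M-V/def2-TZVP//B3LYP-D3(BJ)/ma-def2-SVP (with p functions on hydrogen) in a conductor-like polarizable continuum model of tetrahydrofuran. On the height of that climb, the blind forecast of 10.0 kcal/mol for the barrier in electronic energy above the complex of the two partners at B3LYP-D3(BJ)/ma-def2-SVP (with p functions on hydrogen) in a conductor-like polarizable continuum model of tetrahydrofuran lies 6.8 kcal/mol over the calculated value.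

Is there a second saddle point anywhere between the two ends? The blind forecast that the path would run in one stage holds: the path runs in one stage.

And N6-C2 near the close of the stretch? 98% into the stretch of the path in which the bonds change, the electronic energy at B3LYP-D3(BJ)/ma-def2-SVP (with p functions on hydrogen) in a conductor-like polarizable continuum model of tetrahydrofuran stands at 2.4 kcal/mol above the complex of the two partners; N6-C2 is 1.71 Å long (bond order 0.63). Next comes a reaction energy of 2.3 kcal/mol in electronic energy between the minima at the two ends of the path at B3LYP-D3(BJ)/ma-def2-SVP (with p functions on hydrogen) in a conductor-like polarizable continuum model of tetrahydrofuran.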